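`[NH:8]=[CH2:3].C[C:4](=O)[O:9]O`

Two bonds have to be made and one broken. N8-C4 forms, C3-O9 forms, and C4-O9 breaks; C3-N8, drawn double in the imine, drops to a single bond. The partners are `[NH:8]=[CH2:3]` and the peracid `C[C:4](=O)[O:9]O`, and the product is `C[C:4](=O)[NH:8][CH2:3][O:9]O`. Read off the drawing, the acetyl carbon C4 passes from O9 to N8, while O9, still carrying its hydroxyl oxygen, ends on the methylene carbon C3.

What does the saddle point look like? The reacting atoms C3, N8, C4 and O9 form a ring of four atoms there. The saddle point and the minima on both sides were optimised at B3LYP-D3(BJ)/def2-SVP; every other level named below is a single point on those structures.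

What has to be known next? How high is the barrier, and how does its value depend on the level that is asked? Before any value is quoted the convention must be fixed: what follows is electronic energy at B3LYP-D3(BJ)/def2-SVP in the gas phase wherever nothing else is named, with each barrier counted from the separated molecules.

For the geometry's own level the answer is a barrier of 31.9 kcal/mol in electronic energy above the separated molecules at B3LYP-D3(BJ)/def2-SVP in the gas phase. A sceptic asks at once what a second level makes of the same structures. The single points there yield a barrier of 40.5 kcal/mol in electronic energy above the separated molecules at M06-2X/def2-TZVP//B3LYP-D3(BJ)/def2-SVP in the gas phase. And a third? The calculation finds a barrier of 39.4 kcal/mol in electronic energy above the separated molecules at ωB97M-V/def2-TZVP//B3LYP-D3(BJ)/def2-SVP in the gas phase.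

By what amount does each of these two stand apart from the geometry's own level? Taking them in the same order, set against B3LYP-D3(BJ)/def2-SVP, M06-2X/def2-TZVP//B3LYP-D3(BJ)/def2-SVP raises the barrier, counted from the separated molecules, by 8.7 kcal/mol, both in electronic energy in the gas phase. For the other level, set against B3LYP-D3(BJ)/def2-SVP, ωB97M-V/def2-TZVP//B3LYP-D3(BJ)/def2-SVP raises the barrier, counted from the separated molecules, by 7.6 kcal/mol, both in electronic energy in the gas phase.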